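In `C[N+:7]([BH-:3](c1ccoc1)c1ccoc1)=[CH2:8]>>C[N:7]([B:3](c1ccoc1)c1ccoc1)[CH3:8]`, boron atom B3 of the left-hand structure carries H3, two furan rings and N7, four substituents in all, and bears the formal negative charge. Each furan ring is bound to B3 through a ring carbon one atom removed from the ring oxygen, and neither ring has a further substituent. Next to B3 stands N7, which bears the formal positive charge, one methyl group and a double bond to C8. C8 is a methylene end with two hydrogens of its own, and N7 is its sole neighbour among the heavy atoms. The reactant is one molecule with B3 and N7 directly joined, and the four atoms H3, B3, N7 and C8 form a chain in that order. In the reaction H3 passes from boron to carbon: the B3-H3 bond breaks, the H3-C8 bond forms in the same step, and C8-N7 drops to a single bond. In the product, C8 is a second methyl group on N7, B3 bears three substituents, and the formal charges are gone.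

57 reactions that we have computed ourselves make up a card (the numbers of one class's reactions, counted together) of this reaction's class: each is, as drawn, a hydride shift from boron to carbon in the Lewis adduct of a borane and an imine; all of them start from the adduct of borane, dimethylborane, or another borane with a hydrogen on boron, and the N-methylimine of cyclobutanone, an imine of formaldehyde, an imine of acetone, or an N-methyl ketimine with two identical carbon groups on the imine carbon, and have their barrier counted from that adduct, not from the free reactants. Energies are electronic energies at ωB97M-V/def2-TZVP//B3LYP-D3(BJ)/def2-SVP in the gas phase; a barrier counts from the minimum at the reactant end of the path. The card's median barrier is 25.1 kcal/mol, and eight of ten of its barriers lie between 20.9 kcal/mol and 28.8 kcal/mol. On its own members, one left out at a time, the card's estimate errs by 2.6 kcal/mol on the mean and stays within two kcal/mol for 49% of them. The estimate for this reaction is 25.0 kcal/mol: the median of the members beside it. The barrier that the calculation finds for this reaction is 28.8 kcal/mol. The range of eight in ten of the card's barriers has this one at its upper edge, within 0.1 kcal/mol of that end. The estimate stands 3.8 kcal/mol too low, which is larger than the 2.6 kcal/mol that the card errs by on the mean. At the saddle point, H3-C8: between 1.88 Å and 1.99 Å in eight of ten of the card's reactions, 1.93 Å by the card's estimate, 1.88 Å in the calculation; B3-H3: between 1.25 Å and 1.27 Å in eight of ten of the card's reactions, 1.26 Å by the card's estimate, 1.27 Å in the calculation.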